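On seeing the structures, the forecaster thought of an alkyl carbon that would have to swap one carbon partner for another while a bond to nitrogen gives way. The reactant is `[H]/N=[CH:6]\[N+:8](=[N:9]/[CH2:1][CH:4](C)C)[CH2-:7]`. It carries a formal positive charge on N8 and a formal negative charge on the methylene carbon C7. N8 is bonded to three neighbours: C7, the imine carbon C6 and N9. N9 is bonded to the methylene carbon C1, and C1 is bonded to C4, the carbon that bears two methyl groups. The products are `[N:9]([N:8]=[CH2:7])=[CH2:1]` and `[H]/N=[CH:6]\[CH:4](C)C`, both drawn without formal charges. Setting the two sides next to each other, C4-C6 forms, while C6-N8 breaks and C4-C1 breaks. The reacting atoms C1, C4, C6, N8 and N9 make up a ring of five atoms at the saddle point.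

The forecaster reasoned that an alkyl carbon should be a poor group to hand over, because its bonding orbital is directional and would bridge two centres badly. It thought that the branching at C4 would help somewhat. The forecaster argued that the negative carbon C7 would push on N8 and so weaken the bond from N8 to C6. Weighing these, the forecaster expected a barrier that could be overcome, though not an easy one. For the geometry, the forecaster pictured C4 sitting between its old and its new partner, with a long partial bond to C6. It reasoned that C6-N8 should be stretched clearly beyond a normal single bond without being severed, because the push from C7 would lengthen it. The forecaster assumed that bond making and bond breaking would be about equally advanced, and it concluded that the transition state would be central.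

Bond orders (Wiberg, IAO basis) and IAO charges are ours, at B3LYP-D3(BJ)/def2-SVP on the geometries of the RGD1 data set. The saddle point and the energies are that set's own: electronic energies at B3LYP-D3/TZVP in the gas phase, each side as the set optimised it, each molecule on its own. The set assigned the saddle point to this reaction with a trained classifier, and it reports no path followed from it at a DFT level.

The new carbon-carbon contact is the natural place to begin. The optimised saddle point has C4-C6 measuring 2.20 Å at the transition state, and the forecast of 2.20 Å for C4-C6 came out exactly right, which counts as a hit. Its partner in the exchange is the bond from C6 to nitrogen. Here the geometry shows C6-N8 measuring 1.64 Å. On this distance, the forecast of 1.95 Å for C6-N8 came out 0.31 Å too long. The third changing bond is the one that C4 gives up, and the structure has C4-C1 measuring 2.36 Å.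

The bond orders tell how much bonding goes with these distances. Around C6 the analysis finds a C4-C6 bond order of 0.40 and a C6-N8 bond order of 0.69. For the two bonds that break, the bond order of C4-C1 at the transition state, 0.30, is smaller than that of C6-N8, 0.69. The two carbon-nitrogen bonds on the outside of the nitrogen pair show a C7-N8 bond order of 1.70 at the transition state and a C1-N9 bond order of 1.54. Expressed as shares of the change in each bond, C4-C1 stands at 69% of its change in bond order, C4-C6 stands at 40% of its change in bond order, and C6-N8 stands at 23% of its change in bond order. On average the three forming and breaking bonds stand at 44% of their change in bond order. As to where the saddle point lies between the two sides, the blind forecast that the transition state would be central holds: this is a central transition state.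

That leaves the energies. The balance between the two sides is a -12.9 kcal/mol reaction energy. Read in the other direction, the data set has a 79.8 kcal/mol reverse barrier above the separate products. In the forward direction the calculation gives a barrier above the reactant that comes to 66.9 kcal/mol, and the blind forecast of 38.0 kcal/mol for the barrier came out 28.9 kcal/mol too low.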